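A: The drawing first: `C[C@@H:1]1[CH:4]=[C:3](c2cccc(C#N)c2)[CH2:5][N:8]=[N:9]1>>C/[CH:1]=[CH:4]\[C:3](c1cccc(C#N)c1)=[CH2:5].[N:8]#[N:9]`. On seeing it, the forecaster thought of the stable triple bond that the leaving dinitrogen would complete.

B: The step drawn here, read from left to right, is a retro-Diels-Alder loss of dinitrogen from a 3,6-dihydropyridazine to a diene. What does the reactant look like?

A: Its central ring has six members. The ring atoms run C1, C4, C3, C5, N8 and N9, with a double bond between N8 and N9 and another between C4 and C3. C1 carries a methyl group, C3 carries an aryl ring with a cyano group, and C5 is a methylene. C1-N9 and C5-N8 break.

B: What look did the forecaster give the transition state?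

A: The forecaster reasoned that the product side would lie far downhill, since the triple bond and a diene conjugated with the aryl ring should both be gained. It expected an early transition state with the carbon skeleton still close to the ring geometry.

B: And the two breaking bonds?

A: The forecaster expected both to stretch moderately beyond a normal single bond. It reasoned that the methyl group on C1 and the neighbouring double bond would ease the loosening of C1-N9. The forecaster mistakenly thought that the methylene at C5 should give C5-N8 no such help, though C5 neighbours the same double bond and lacks only the methyl group, and it expected C5-N8 to stretch less than C1-N9.

B: What about the barrier?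

A: The forecaster judged that mild warming should be enough to expel dinitrogen, and it assumed that the ring had nothing extra to speed the loss.

B: Now the calculation. Where do the two bonds start?

A: The optimised reactant has C1-N9 at 1.50 Å at the reactant end of the path and C5-N8 at 1.50 Å.

B: And at the saddle point?

A: For the bond at C1, next comes C1-N9 at 1.89 Å at the transition state. The forecast of 2.15 Å for C1-N9 came out 0.26 Å too long.

B: The bond at C5?

A: Here the computed structure has C5-N8 at 1.82 Å. The forecast of 1.95 Å for C5-N8 came out 0.13 Å too long, which counts as a hit.

B: How much bonding is left in them?

A: By bond order is meant the Wiberg bond order in the IAO basis, by charge the IAO charge, at B3LYP-D3(BJ)/def2-SVP. The calculation assigns a bond order of 0.53 for C1-N9 at the transition state and a bond order of 0.59 for C5-N8.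

B: And the other bonds of the ring?

A: The nitrogen pair shows a bond order of 2.37 for N8-N9. The carbon chain shows a bond order of 1.28 for C1-C4, a bond order of 1.25 for C3-C5 and a bond order of 1.51 for C4-C3.

B: How far has each breaking bond come?

A: C1-N9 stands at 44% of its change in bond order, and C5-N8 stands at 39% of its change in bond order. At the transition state, C1-N9 and C5-N8 are about equally far along.

B: Where on the path does that put the saddle point?

A: The two breaking bonds have made 42% of their change in bond order on average at the transition state. The blind forecast that the transition state would be early does not hold: the saddle point is central.

B: How many stages does the path have?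

A: The path has a single stage.

B: Then the energies. What is the convention?

A: The level is ωB97M-V/def2-TZVP//B3LYP-D3(BJ)/def2-SVP in the gas phase and the energies are given in free energy (harmonic, 1 M), unless something else is named; a barrier is counted from the minimum at the reactant end of the path. For the whole step the calculation yields a reaction energy of -45.8 kcal/mol in free energy (harmonic, 1 M) between the minima at the two ends of the path at ωB97M-V/def2-TZVP//B3LYP-D3(BJ)/def2-SVP in the gas phase.

B: And how high is the climb?

A: The computed climb is a 13.8 kcal/mol barrier in free energy (harmonic, 1 M) above the minimum at the reactant end of the path at ωB97M-V/def2-TZVP//B3LYP-D3(BJ)/def2-SVP in the gas phase. The blind forecast of 25.0 kcal/mol for the barrier in free energy (harmonic, 1 M) above the minimum at the reactant end of the path at ωB97M-V/def2-TZVP//B3LYP-D3(BJ)/def2-SVP in the gas phase came out 11.2 kcal/mol too high.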